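Notes to self on a forecast made blind. What the forecaster could see: the drawn structures of both sides, the list of changing bonds, and the questions asked. What it could not see: any number from the calculation.

The reaction as drawn is `[CH2:9]=[CH2:8].[H]/N=[CH:4]/[C:3](=O)N=C>>[H]/N=[CH:4]/[CH2:9][CH2:8][C:3](=O)N=C`. The two reactants are `[CH2:9]=[CH2:8]` and `[H]/N=[CH:4]/[C:3](=O)N=C`, and the product is the single molecule `[H]/N=[CH:4]/[CH2:9][CH2:8][C:3](=O)N=C`. Reading the labels: C3 is the carbonyl carbon, C4 is the imine carbon next to it, and C8 and C9 are the two methylene carbons of the alkene. Between the reactants and the product, C8-C3 forms, C9-C4 forms and C3-C4 breaks. In the product the two-carbon unit sits between C3 and C4. The four reacting atoms make a four-membered ring at the saddle point.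

Now the forecaster's reasoning, kept short. The forecaster pictured a four-centre exchange in which the old carbon-carbon bond would have to loosen before the new bonding could pay for it. It reasoned that such an exchange should carry a large intrinsic cost. The forecaster thought the carbonyl group and the imine nitrogen could take up electron density as the old bond loosens, but it expected this help to be limited. The barrier was therefore expected to lie well above that of an ordinary cycloaddition. On geometry, the forecaster expected the breaking bond to be well stretched, and it expected the forming bonds to be somewhat longer than that. On position, the forecaster reasoned that the release of energy should keep the saddle point from being late, while it thought that the forbidden character should push it toward the middle. Its guess was central.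

Next, where the numbers come from.

The RGD1 data set gives the saddle point and the energies: electronic energies at B3LYP-D3/TZVP in the gas phase, each side as the set optimised it, each molecule on its own. Ours, on the set's geometries, are the bond orders (Wiberg, IAO basis) and the IAO charges, at B3LYP-D3(BJ)/def2-SVP. The set assigned the saddle point to this reaction with a trained classifier, and it reports no path followed from it at a DFT level.

Geometry of the four-membered ring comes first. The saddle point shows lengths of 1.75 Å for C8-C3 and 2.14 Å for C9-C4 and 1.86 Å for C3-C4 at the transition state. For the two new bonds side by side: C9-C4 at the transition state, 2.14 Å, is longer than C8-C3, 1.75 Å. The bond orders tell how much bonding each contact carries: the calculation gives a bond order of 0.59 for C8-C3 at the transition state, a bond order of 0.28 for C9-C4 and a bond order of 0.51 for C3-C4. The alkene bond has a bond order of 1.24 for C8-C9. As shares of the change: C8-C3 has made 62% of its change in bond order, and C9-C4 has made 28% of its change in bond order. For the breaking bond, C3-C4 has made 46% of its change in bond order. On the two new bonds: C8-C3 is further along than C9-C4 at the transition state. Over the ring, on average the three forming and breaking bonds stand at 45% of their change in bond order at the transition state. For the charges on the carbonyl carbon and its new partner, the calculation gives 0.41 e on C3 and -0.30 e on C8.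

Then the energies. The calculation gives a barrier of 70.2 kcal/mol above the separate reactants. For the whole step it gives a reaction energy of -26.8 kcal/mol. For the way back it gives a reverse barrier above the product that comes to 97.0 kcal/mol.

Verdicts, item by item. On the barrier: the blind forecast of 68.0 kcal/mol for the barrier lies 2.2 kcal/mol under the calculated value. On the new bond at the carbonyl carbon: the blind forecast of 2.20 Å for C8-C3 at the transition state is 0.45 Å longer than the calculated value. On the breaking bond: the forecast of 2.10 Å for C3-C4 is 0.24 Å longer than the calculated value. On the position of the saddle point: the blind forecast that the transition state would be central holds: this is a central transition state.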